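The forecaster could see the structures, the bonds that change, the level of theory, the medium and the questions asked; it could see no number of the calculation. Its starting point was the reaction as drawn: `O=C(c1cccc([C:1]#[N+:7][S-:9])c1)C(F)(F)F.[CH2:8]=[CH2:5]>>O=C(c1cccc([C:1]2=[N:7][S:9][CH2:5][CH2:8]2)c1)C(F)(F)F`. The step drawn here, read from left to right, is a 1,3-dipolar cycloaddition of a nitrile sulfide to an alkene. Partner A is `O=C(c1cccc([C:1]#[N+:7][S-:9])c1)C(F)(F)F`, which bears C1, N7 and S9, and partner B is `[CH2:8]=[CH2:5]`, which bears C5 and C8.

In partner A, a benzene ring carries C1 at one position and a trifluoroacetyl group at the meta position. C1, N7 and S9 form a chain of three atoms, with a formal positive charge on N7 and a formal negative charge on S9. Partner B is a plain two-carbon alkene with a double bond between C5 and C8 and no substituent on either carbon. Two new bonds form, C1-C8 and S9-C5. C1-N7 drops to a double bond and C8-C5 drops to a single bond. The product holds a five-membered ring, and the trifluoroacetyl group stays on the benzene ring as drawn.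

The forecaster reasoned that a symmetric unactivated alkene would give the dipole no electronic push. It reasoned that the barrier would come mainly from bending the linear dipole and from the frontier-orbital gap. The trifluoroacetyl group was thought to lower the orbitals of the dipole somewhat and to leave the mechanism unchanged. The forecaster argued that the free-energy barrier should also carry an entropic penalty for bringing two molecules together. It concluded with one estimate for that barrier. For the geometry, the forecaster reasoned that the two forming bonds should differ in length because they differ at equilibrium. The sulfur-carbon bond was thought to be the long one, and the carbon-carbon bond was expected to be the shorter. The forecaster expected a strongly exergonic step, and it inferred that the transition state should lie early with both bonds still extended.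

In the calculation, the path has a single stage. Its saddle point is the place to look at the two new bonds. The optimised structure has C1-C8 at 2.29 Å at the transition state. The forecast of 2.25 Å for C1-C8 came out 0.04 Å too short, which counts as a hit. On the sulfur side, the saddle point shows S9-C5 at 2.77 Å. The forecast of 2.50 Å for S9-C5 came out 0.27 Å too short. The ring-closed end of the path has C1-C8 at 1.52 Å at the product end of the path and S9-C5 at 1.86 Å.

How far have the bonds come at the saddle point? The charges are IAO charges and the bond orders are of Wiberg's kind, in the IAO basis, at B3LYP-D3(BJ)/def2-SVP. The two new bonds stand with C1-C8 with a bond order of 0.26 at the transition state and S9-C5 with a bond order of 0.24. The multiple bonds of the two partners stand with C1-N7 with a bond order of 2.12 and C8-C5 with a bond order of 1.72. Against the two ends of the path, C1-C8 has made 27% of its change in bond order, and S9-C5 has made 25% of its change in bond order. On average the two forming bonds stand at 26% of their change in bond order. The blind forecast that the transition state would be early holds: the saddle point is early.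

Charge comes next. S9 carries -0.07 e on S9 at the reactant end of the path and 0.05 e on S9 at the transition state. C1 carries 0.11 e on C1 at the reactant end of the path and 0.10 e on C1 at the transition state. C8 carries -0.28 e on C8 at the reactant end of the path and -0.31 e on C8 at the transition state. Between the partners, the saddle point has a net charge of 0.01 e on partner A at the transition state and a net charge of -0.01 e on partner B at the transition state.

The energies of the step can now be taken up. Unless something else is named, an energy here is a free energy (low modes after Grimme, 1 atm) at ωB97M-V/def2-TZVP on geometries from B3LYP-D3(BJ)/def2-SVP in the gas phase, and a barrier is counted from the separated molecules. For the step as a whole, the calculation gives a -39.3 kcal/mol reaction energy in free energy (low modes after Grimme, 1 atm) between the separate, relaxed molecules of the two sides at ωB97M-V/def2-TZVP//B3LYP-D3(BJ)/def2-SVP in the gas phase. Reaching the saddle point asks each partner to change shape. The electronic distortion energy of partner B at B3LYP-D3(BJ)/def2-SVP in the gas phase, 3.1 kcal/mol, is smaller than that of partner A, 13.0 kcal/mol. Orbital energies of the separate partners enter next. The gap from the HOMO of partner A to the LUMO of partner B at B3LYP-D3(BJ)/def2-SVP, 6.3 eV, is larger than the gap from the HOMO of partner B to the LUMO of partner A at B3LYP-D3(BJ)/def2-SVP, 4.5 eV. Distortion and interaction then close the balance in electronic energy. The 13.0 kcal/mol of electronic energy to distort partner A, the 3.1 kcal/mol of electronic energy to distort partner B and the electronic interaction energy of -13.5 kcal/mol between them add up to the barrier of 2.6 kcal/mol in electronic energy above the separated molecules at B3LYP-D3(BJ)/def2-SVP in the gas phase. The last figure is the climb in free energy. The step has a barrier in free energy (low modes after Grimme, 1 atm) above the separated molecules at ωB97M-V/def2-TZVP//B3LYP-D3(BJ)/def2-SVP in the gas phase that comes to 19.7 kcal/mol. The blind forecast of 24.0 kcal/mol for the barrier in free energy (low modes after Grimme, 1 atm) above the separated molecules at ωB97M-V/def2-TZVP//B3LYP-D3(BJ)/def2-SVP in the gas phase came out 4.3 kcal/mol too high.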